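Start with what the forecaster could see, and what it could not. It saw the reactant `C[CH-:5]/[NH+:6]=[N:2]/[CH:9](C)C`, the product `C[CH2:5][NH:6][N:2]=[C:9](C)C`, the list of bonds that change, and the method and medium. It saw no energy, no length and no bond order. You are in the same position for the next few minutes, so look at the drawing with me.

What stands in the reactant? C5 carries a formal negative charge, its neighbour N6 a formal positive one, and N6 is drawn with a double bond to N2. N2 is bonded to C9, and C9 bears two methyl groups and the hydrogen H9. What has to happen? C9-H9 breaks and C5-H9 forms. In the product the formal charges are gone, C5 is a saturated carbon of an ethyl group, N6-N2 has dropped to a single bond, and C9 is drawn with a double bond to N2.

Now the reasoning from the structures alone. The forecaster pictured H9 travelling inside a small cycle made of C5, N6, N2, C9 and H9 itself. It reasoned that such a cycle could not put the hydrogen on a straight line between the two carbons, and that this would cost energy. It thought that some conjugation of the charged unit would be given up on the way as well. On the other side of the balance, the forecaster expected a strongly downhill reaction, since the charge separation would be quenched and a carbon-nitrogen double bond would appear. It argued that the two methyl groups on C9 should help the new double bond, and that they should weaken the bond to H9. Weighing the two sides, the forecaster concluded that the barrier should be of middling height.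

And the geometry? The forecaster reasoned that the energy released should keep the transition state from being late. It thought the bent cycle would stretch both partial bonds beyond those of a linear transfer. It guessed that the breaking bond would be the shorter of the two at the saddle point. Its answer on position was that the transition state should be central.

So much for the view without a computer. Take the shape of the path as your starting point: the path runs in one stage. Where does H9 begin and where does it end? The optimised minima have C9-H9 measuring 1.12 Å at the reactant end of the path and C5-H9 measuring 1.11 Å at the product end of the path.

How long is the new bond at the saddle point? There the structure has C5-H9 measuring 1.80 Å at the transition state. The forecast of 1.45 Å for C5-H9 was 0.35 Å too short. Look next at the bond that is being given up, and you find C9-H9 measuring 1.49 Å. For this second distance, the forecast of 1.32 Å for C9-H9 was 0.17 Å too short.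

Lengths are one way to ask how far the hydrogen has come; bond orders are another. A word on definitions: the bond orders are of Wiberg's kind, in the IAO basis and the charges are IAO charges, at B3LYP-D3(BJ)/def2-SVP. By that count C9-H9 has made 45% of its change in bond order at the transition state, and C5-H9 has made 37% of its change in bond order. Averaged over the pair, the two forming and breaking bonds have made 41% of their change in bond order on average. The same analysis assigns a synchronicity of 0.90 at the transition state. On the position of the saddle point, then: the blind forecast that the transition state would be central holds: the saddle point is central.

What about the charges drawn on the reactant? The analysis puts -0.13 e on C5 at the reactant end of the path and -0.01 e on C5 at the transition state.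

That leaves the energies, and you need the convention for them: energies are given in electronic energy at ωB97M-V/def2-TZVP//B3LYP-D3(BJ)/def2-SVP in the gas phase, unless something else is named, and a barrier is counted from the minimum at the reactant end of the path. How much does the reaction release? Between the two minima the calculation finds a reaction energy of -25.1 kcal/mol in electronic energy between the minima at the two ends of the path at ωB97M-V/def2-TZVP//B3LYP-D3(BJ)/def2-SVP in the gas phase. And how high is the climb? Two other functionals were tried on the same geometries, and they yield a 55.7 kcal/mol barrier in electronic energy above the minimum at the reactant end of the path at B3LYP-D3(BJ)/def2-SVP in the gas phase and a 57.1 kcal/mol barrier in electronic energy above the minimum at the reactant end of the path at M06-2X/def2-TZVP//B3LYP-D3(BJ)/def2-SVP in the gas phase. The reference method returns a 54.9 kcal/mol barrier in electronic energy above the minimum at the reactant end of the path at ωB97M-V/def2-TZVP//B3LYP-D3(BJ)/def2-SVP in the gas phase. The blind forecast of 27.0 kcal/mol for the barrier in electronic energy above the minimum at the reactant end of the path at ωB97M-V/def2-TZVP//B3LYP-D3(BJ)/def2-SVP in the gas phase was 27.9 kcal/mol too low.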